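A: How high is the barrier in this step?

B: The drawing comes before the number. `[Pd:4](<-[C:6]1N(C(C)=C(C)N1C)C)([C@@H:3]([CH2:5]c1c(F)ccc(-c2cc(C(Nc3occn3)=O)ncc2)c1)C(=O)OC)[Br:1]>>[PdH:4]<-1([Br:1])(<-[C:6]2N(C)C(=C(C)N2C)C)<-[CH:5](c2c(ccc(c2)-c2cc(ncc2)C(=O)Nc2occn2)F)=[CH:3]1C(OC)=O` What happens here is a beta-hydride elimination at palladium.

A: What sits on the metal?

B: In the starting complex Pd4 holds a tetramethyl imidazolylidene carbene and bromide. The drawing omits it, but at the start H5 and C5 are already held by Pd4, an agostic contact. C3 carries a methyl ester. C5 carries a benzene ring with fluorine beside the point of attachment, a pyridine ring stands opposite that fluorine, and the amide on the pyridine ring sits next to the ring nitrogen and leads to an oxazole.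

A: Which bonds change?

B: By the drawing, Pd4-H5 forms, and C5-H5 breaks; C5 joins Pd4 as part of the bound alkene. Behind the energies and geometries stands OrbMol v2, which is a neural network potential.

A: Tell me the forecaster's reasoning.

B: The forecaster saw the kind of step, the drawing and a short note on the start, and no number. It reasoned that the agostic start had already begun handing H5 to Pd4, that only a short motion remained and that no ligand had to leave to open a site, and it called the barrier small, well below that of a route from a non-agostic alkyl. It took the carbene on C6, a strong donor opposite C3, to weaken the Pd4-C3 bond and help C3 shift towards a side-on hold, and it placed the new hydride opposite the bromide, a partner that suited it, with the alkene opposite the carbene. It then weighed the ester on C3, which made the alkene electron-poor and a good acceptor, and the conjugation with the aryl on C5 against the firm grip on C3 at the start and the crowding the aryl might bring. Those effects nearly cancelled, it concluded, leaving the step about thermoneutral, perhaps slightly uphill. At the saddle point it pictured the hydrogen nearly transferred, with Pd4-H5 almost a full hydride bond and C5-H5 substantially stretched.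

A: Now the calculation and its energies.

B: OrbMol v2 was fitted to ωB97M-V/def2-TZVPD, and a small network taught at that level on similar steps corrected the electronic energies. The step runs through a first minimum, a transition state and a second minimum. Energies are gas-phase electronic energy, measured from the starting minimum. The path crosses a 1.5 kcal/mol barrier. The path was followed from one starting conformer. On the barrier the forecaster named 5.0 kcal/mol, which is 3.5 kcal/mol too high.

A: Where does the step finish in energy?

B: The step ends 4.5 kcal/mol below its start. On the end minus the start the forecaster said 1.0 kcal/mol, which is 5.5 kcal/mol too high.

A: How far can these energies be trusted?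

B: One barrier of the step, forward or back, is near the error of the method. Zero-point energy is missing from the electronic energies, and a hydrogen moves in this step.

A: How far has the hydrogen travelled at the transition state?

B: C5-H5 is 1.23 Å in the first minimum and 1.65 Å in the transition state. On C5-H5 at the transition state the forecaster said 1.48 Å, which is 0.17 Å too short. Pd4-H5 passes from 1.57 Å at the saddle point to 1.53 Å in the second minimum. On Pd4-H5 at the transition state the forecaster said 1.60 Å, which is 0.03 Å too long.

A: What do the other atoms around Pd4 do meanwhile?

B: Pd4-C5 is 2.27 Å in the first minimum and 2.22 Å at the saddle. Pd4-C3 passes from 2.05 Å through 2.12 Å at the saddle to 2.24 Å. At the saddle point C3-C5 measures 1.41 Å; it is 1.48 Å in the first minimum and 1.37 Å in the second minimum. Pd4-C6 is 2.03 Å in the transition structure, against 2.06 Å in the first minimum and 1.99 Å in the second minimum. Pd4-Br1 is 2.44 Å in the first minimum, 2.49 Å in the transition state and 2.57 Å in the second minimum. The angle C6-Pd4-H5 goes from 92° in the transition structure to 82° in the second minimum.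

A: How does the complex end up arranged?

B: On Pd4, C3 lies opposite C6 at the start and the former H5 opposite Br1 at the end, and no rearranged form was calculated. The bound alkene ends with its two groups on opposite sides of the double bond. The other steps of the cycle were not computed.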